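`C=C[C:6]#[N+:9][O-:2].FC(F)(F)Oc1ccc([C:7]#[N:1])cc1`

Two bonds have to be made here, C6-N1 and O2-C7, and you can read them off the drawn reaction: `C=C[C:6]#[N+:9][O-:2].FC(F)(F)Oc1ccc([C:7]#[N:1])cc1>>C=C[c:6]1[n:9][o:2][c:7](-c2ccc(OC(F)(F)F)cc2)[n:1]1`. Nothing is drawn as breaking. On the left, C6 and N9 are triply bonded, and so are C7 and N1; N9 carries the formal plus charge and O2 the formal minus. On the right, C6, N9, O2, C7 and N1 stand in a ring of five atoms, with the vinyl group on C6 and the aryl ring with its trifluoromethoxy group on C7.

As drawn, from left to right, this step is a 1,3-dipolar cycloaddition of a nitrile oxide to a nitrile.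

So, how high is the climb to the saddle point between these two ends? And once you hold a number, what exactly is it a number of? You need a convention before you can talk about any energy. Barriers are counted from the separated molecules; unless something else is named they are given in electronic energy, in the gas phase, at ωB97M-V/def2-TZVP//B3LYP-D3(BJ)/def2-SVP. On those terms, the calculation arrives at a barrier in electronic energy above the separated molecules at ωB97M-V/def2-TZVP//B3LYP-D3(BJ)/def2-SVP in the gas phase that comes to 12.0 kcal/mol.

Is that the barrier? It is one correct value for this saddle point, and you can now walk through the others, one kind of energy at a time. Bring in the zero-point term, and here you have a barrier in electronic energy with zero-point energy above the separated molecules at ωB97M-V/def2-TZVP//B3LYP-D3(BJ)/def2-SVP in the gas phase that comes to 12.7 kcal/mol. Next stands a barrier in enthalpy above the separated molecules at ωB97M-V/def2-TZVP//B3LYP-D3(BJ)/def2-SVP in the gas phase that comes to 12.3 kcal/mol. The enthalpy of activation is the heat content of the saddle point minus that of the separated molecules, with zero-point and thermal vibrational energy included.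

What about free energy? Here you meet a barrier in free energy (harmonic, 1 atm) above the separated molecules at ωB97M-V/def2-TZVP//B3LYP-D3(BJ)/def2-SVP in the gas phase that comes to 24.9 kcal/mol. Treat the low modes differently, and you read a barrier in free energy (low modes after Grimme, 1 atm) above the separated molecules at ωB97M-V/def2-TZVP//B3LYP-D3(BJ)/def2-SVP in the gas phase that comes to 26.1 kcal/mol. The standard state is the last switch. With harmonic modes, the calculation arrives at a barrier in free energy (harmonic, 1 M) above the separated molecules at ωB97M-V/def2-TZVP//B3LYP-D3(BJ)/def2-SVP in the gas phase that comes to 23.0 kcal/mol. With the low modes treated as before, you have a barrier in free energy (low modes after Grimme, 1 M) above the separated molecules at ωB97M-V/def2-TZVP//B3LYP-D3(BJ)/def2-SVP in the gas phase that comes to 24.2 kcal/mol.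

Now keep the structures and vary the method. On the geometries optimised at B3LYP-D3(BJ)/def2-SVP, the saddle point's and those of the minima on both sides, the barrier in electronic energy above the separated molecules in the gas phase comes to 8.3 kcal/mol at B3LYP-D3(BJ)/def2-SVP, 7.5 kcal/mol at B3LYP-D3(BJ)/6-31G(d), 15.0 kcal/mol at M06-2X/def2-TZVP, 15.3 kcal/mol at ωB97X-D/def2-TZVP and 12.0 kcal/mol at ωB97M-V/def2-TZVP. Set each one against the method of the geometry itself. Start here: going from B3LYP-D3(BJ)/def2-SVP to B3LYP-D3(BJ)/6-31G(d)//B3LYP-D3(BJ)/def2-SVP, in electronic energy in the gas phase, moves the barrier, counted from the separated molecules, by 0.8 kcal/mol, which counts as about the same. Then take the next one: going from B3LYP-D3(BJ)/def2-SVP to M06-2X/def2-TZVP//B3LYP-D3(BJ)/def2-SVP, in electronic energy in the gas phase, raises the barrier, counted from the separated molecules, by 6.7 kcal/mol. And the third: going from B3LYP-D3(BJ)/def2-SVP to ωB97X-D/def2-TZVP//B3LYP-D3(BJ)/def2-SVP, in electronic energy in the gas phase, raises the barrier, counted from the separated molecules, by 7.0 kcal/mol.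

What happens when a continuum surrounds the molecules? Take one solvent with two models: going from the gas phase to a conductor-like polarizable continuum model of toluene at B3LYP-D3(BJ)/def2-SVP, in electronic energy, raises the barrier, counted from the separated molecules, by 2.5 kcal/mol, and going from the gas phase to the SMD (solvation model based on density) continuum model of toluene at B3LYP-D3(BJ)/def2-SVP, in electronic energy, raises the barrier, counted from the separated molecules, by 2.5 kcal/mol. Take a second solvent in the same way: going from the gas phase to a conductor-like polarizable continuum model of acetonitrile at B3LYP-D3(BJ)/def2-SVP, in electronic energy, raises the barrier, counted from the separated molecules, by 4.6 kcal/mol, and going from the gas phase to the SMD (solvation model based on density) continuum model of acetonitrile at B3LYP-D3(BJ)/def2-SVP, in electronic energy, raises the barrier, counted from the separated molecules, by 4.2 kcal/mol.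

And where does the step lead? The step shows a -48.5 kcal/mol reaction energy in electronic energy between the minima at the two ends of the path at B3LYP-D3(BJ)/def2-SVP in the gas phase. The path ends with a -54.8 kcal/mol reaction energy in electronic energy between the minima at the two ends of the path at ωB97M-V/def2-TZVP//B3LYP-D3(BJ)/def2-SVP in the gas phase.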